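`O=c1o[cH:1][c:3](-c2ccccc2)[cH:6][cH:9]1.FC(F)(F)[C:4]#[CH:5]>>O=C1O[C@@H:1]2[C:3](c3ccccc3)=[CH:6][C@H:9]1[CH:5]=[C:4]2C(F)(F)F`

`O=c1o[cH:1][c:3](-c2ccccc2)[cH:6][cH:9]1.CO[C:4]#[CH:5]>>CO[C:4]1=[CH:5][C@@H:9]2C(=O)O[C@H:1]1[C:3](c1ccccc1)=[CH:6]2`

Each of the two reactions drawn here, read from left to right, is a Diels-Alder reaction of a 2-pyrone with an alkyne.

The trifluoromethyl member and the methoxy member share one diene, a pyrone. This molecule is a six-membered ring of five carbons and one oxygen, with a carbonyl group beside the ring oxygen. Around the ring, the oxygen is bonded to C1, C1 to C3, C3 to C6, C6 to C9, and C9 to the carbonyl carbon. A phenyl group stands on C3. The partner in each member is a terminal alkyne with the triple bond C5-C4, and C5 carries a hydrogen. Two bonds form in each reaction: C9-C5 and C1-C4. As drawn, none breaks. C3-C1 and C9-C6 each drop to a single bond, C6-C3 rises to a double bond, and C5-C4 changes from a triple to a double bond. The one group that differs stands on C4: a trifluoromethyl group, bonded through its carbon, in the trifluoromethyl member, and a methoxy group, bonded through its oxygen, in the methoxy member. C4 gains a bond in the reaction, which places the changed group directly on a reacting atom. Each product contains a new six-membered carbon ring with two double bonds. The carbonyl carbon and the former ring oxygen remain as a lactone bridge between C9 and C1, and the phenyl group stays on C3.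

Either member's barrier starts from the separated molecules; every barrier below is an electronic energy at B3LYP-D3(BJ)/def2-SVP; which barrier is the lower is said only for gaps over 1.0 kcal/mol; one set of geometries, from the gas phase, serves both media. In the gas phase the calculation gives 12.8 kcal/mol for the trifluoromethyl member and 15.9 kcal/mol for the methoxy member; between the two lies a gap of 3.1 kcal/mol, the trifluoromethyl member being the lower. The trifluoromethyl member's barrier stands at 13.4 kcal/mol and the methoxy member's at 17.7 kcal/mol in a conductor-like polarizable continuum model of acetonitrile; between the two lies a gap of 4.3 kcal/mol, the trifluoromethyl member being the lower. The barriers move by +0.6 kcal/mol for the trifluoromethyl member and by +1.8 kcal/mol for the methoxy member between the gas phase and the conductor-like model of acetonitrile; with its sign, as the methoxy member's barrier less the trifluoromethyl member's, the gap reads +3.1 kcal/mol and then +4.3 kcal/mol: a move of 1.2 kcal/mol. Among 533 counted pairs that 315 reactions of the class form, a gap moves by 0.5 kcal/mol in the median where a barrier moves by 1.2 kcal/mol (sizes alone), and by 0.9 kcal/mol or less in eight pairs of ten; the order that is called in the gas phase, in 344 pairs, stands in the conductor-like model of acetonitrile in 308, is turned round in none and is too close to call in 36; the count holds this pair too. If a further pair of this class is in question, the gap in the conductor-like model of acetonitrile is usually found within 0.9 kcal/mol of the gap in the gas phase; a single barrier is another matter: its median move, 1.2 kcal/mol, is at least twice the gap's, 0.5 kcal/mol; these numbers are on the change of medium alone, not on how true the continuum model is. With 1.2 kcal/mol, the move of this pair's gap lies beyond the 0.9 kcal/mol that eight of ten keep; the pair's order holds: the trifluoromethyl member has the lower barrier in the gas phase and in the conductor-like model of acetonitrile.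

How often such an estimate holds was counted on some computed cases of the class; for further cases it may hold less often.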